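`C[C:6](=[O:4])[N:1](c1ccncc1)[Si:8](C)(C)C>>C/[C:6]([O:4][Si:8](C)(C)C)=[N:1]\c1ccncc1`

`C[C:6](=[O:4])[N:1](C(F)(F)F)[Si:8](C)(C)C>>C/[C:6]([O:4][Si:8](C)(C)C)=[N:1]\C(F)(F)F`

Read from left to right, both reactions drawn here are of one class: each is a 1,3-shift of a silyl group from nitrogen to oxygen.

Same in both: the 4-pyridyl member and the trifluoromethyl member each start from an acetamide whose nitrogen, N1, carries a trimethylsilyl group through Si8. C6 is the carbonyl carbon, with a methyl group on it, a double bond to O4 and a single bond to N1. N1 has no hydrogen: its three substituents are the acetyl group, the silyl group and one further group. In both reactions Si8-O4 forms and Si8-N1 breaks. As drawn, N1-C6 rises to a double bond and C6-O4 drops to a single bond. The one group that differs is that further substituent: a 4-pyridyl ring in the 4-pyridyl member, a trifluoromethyl group in the trifluoromethyl member. It sits directly on N1, one of the atoms whose bonds change, and none of its own bonds forms or breaks. The pyridyl ring has six atoms, with its nitrogen opposite the carbon of attachment; the trifluoromethyl group is one carbon bearing three fluorines. Each product is a silyl imidate: the methyl group, the silylated oxygen O4 and N1 all stand on C6, with the varied group still on N1.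

The two barriers have the same kind of zero: the reactant at its lowest located minimum; both kinds of energy rest on the geometries computed at B3LYP-D3(BJ)/def2-SVP, and the harmonic frequencies are computed there too; no lower barrier is named where the two lie within 1.0 kcal/mol; every barrier below is computed at B3LYP-D3(BJ)/def2-SVP in the gas phase; for the free energies every molecule counts as an ideal gas at 1 atm and 298.15 K.

The 4-pyridyl member comes to a barrier of 16.7 kcal/mol in electronic energy, the trifluoromethyl member to one of 15.3 kcal/mol: the two lie 1.4 kcal/mol apart, and the trifluoromethyl member has the lower barrier.

For the 4-pyridyl member the barrier in free energy is 17.6 kcal/mol, for the trifluoromethyl member it is 14.6 kcal/mol, a gap of 3.0 kcal/mol with the trifluoromethyl member as the lower.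

Between electronic energy and free energy the two barriers move by +0.9 kcal/mol (the 4-pyridyl member) and -0.7 kcal/mol (the trifluoromethyl member); taken as the trifluoromethyl member's barrier less the 4-pyridyl member's, the gap is -1.4 kcal/mol in electronic energy and -3.0 kcal/mol in free energy, a move of 1.6 kcal/mol.

Over 236 counted pairs, made of 163 reactions of this class, by size, the median move is 0.6 kcal/mol for a barrier and 0.5 kcal/mol for a gap, and eight gaps of ten move by 1.2 kcal/mol or less; 158 of the pairs have a gap that is called in electronic energy: in free energy the order is kept in 127 of these, turned round in 2 and too close to call in 29; this pair is one of those counted.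

As for a further pair of this class, the gap in free energy is estimated as the gap in electronic energy, plus or minus 1.2 kcal/mol in eight cases of ten; a single barrier moves further, though by less than twice as much: 0.6 kcal/mol in the median against 0.5 kcal/mol; none of these numbers says how accurate the harmonic treatment is.

Worked on this pair: a move of 1.6 kcal/mol, beyond the allowance of 1.2 kcal/mol; and the order stands: the lower barrier is the trifluoromethyl member's in electronic energy and in free energy.

How often such an estimate holds was counted on some computed cases of the class; for further cases it may hold less often.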